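At the reactant end of the path, before any bond has started to change, the step stands as drawn: `COC(=O)C[C:9]1=[C:4](Cl)[C:1](=[O:6])[C:10](=[O:7])[O:2]1>>COC(=O)C[C:9]([C:4](Cl)=[C:1]=[O:6])=[O:2].[C-:10]#[O+:7]`. As drawn, from left to right, this step is a loss of carbon monoxide from a furan-2,3-dione to an alpha-oxoketene.

The reactant, `COC(=O)C[C:9]1=[C:4](Cl)[C:1](=[O:6])[C:10](=[O:7])[O:2]1`, is a single neutral molecule with one ring. The ring is five-membered and runs from O2 through C9, C4, C1 and C10 back to O2. O2 is the one ring oxygen, bonded to C9 on one side and to C10 on the other. C1 and C10 are neighbouring ring carbons, and each carries a carbonyl oxygen outside the ring: O6 on C1, O7 on C10. The two carbonyl groups are directly joined through C10-C1. C4 and C9 share the one carbon-carbon double bond of the ring.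

The groups on these atoms are few. C4 bears a chlorine atom and no hydrogen. C9 bears a methylene group, and this methylene group carries a methyl ester, which places the ester carbonyl carbon two bonds from C9. C1 and C10 bear nothing beyond their oxygens and their ring neighbours. The methylene group, the ester group and the chlorine stay as drawn on both sides of the arrow.

One molecule goes to two. Two bonds break: O2-C10 and C10-C1. Both belong to C10. No pair of atoms that is unbonded in the reactant is bonded in the products. C10 and O7 leave as `[C-:10]#[O+:7]`, carbon monoxide, drawn with a formal negative charge on C10 and a formal positive charge on O7. C10-O7 rises to a triple bond.

The remaining atoms stay in one piece, now an open chain, `COC(=O)C[C:9]([C:4](Cl)=[C:1]=[O:6])=[O:2]`. O2-C9 rises to a double bond. O2 is then the oxygen of a ketone carbonyl at C9. C4-C9 drops to a single bond. C1-C4 rises to a double bond. C1 is then the central carbon of the ketene unit, with C4 on one side and O6 on the other. The chain runs from the ester group through the methylene group to C9, on to C4 with its chlorine, and ends at C1 and O6.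

How far have O2-C10 and C10-C1 come at the saddle point of the path joining these structures?

A bond's progress is the share made of its change in Wiberg bond order from end to end of the path; the energies, electronic, in the gas phase, at B3LYP-D3(BJ)/def2-SVP, count from the minimum at the reactant end of the path. The barrier comes to 28.7 kcal/mol, the reaction energy to +19.5 kcal/mol. The saddle point has O2-C10 at 2.16 Å (bond order 0.19) and C10-C1 at 2.13 Å (bond order 0.31). On the mean the two breaking bonds have come 72% of their way at the saddle point; the 158 steps of its class computed alike show a median of 69%, eight of ten between 65% and 74%: this step lies inside that span. Up to a reaction energy of +18.8 kcal/mol, their median, these steps make up the less uphill half, with saddle points at a median of 67%; the other half at 72%: in this class the bonds have come less far at the saddle points of the less uphill steps; this step is of the more uphill half. Three classes, computed alike and ordered by their median reaction energies, each with that median and, behind it, the median of how far the bonds have come at its saddle points: a Curtius rearrangement, 165 steps: -47.7 kcal/mol, 35%; a transfer of two hydrogens from formic acid to an imine, drawn as one step, 37 steps: -17.3 kcal/mol, 50%; this step's class, 158 steps: +18.8 kcal/mol, 69%. Of every 100 steps of this step's class 78 have the bond in O2-C10's place further along at the saddle point, 0 the one in C10-C1's place, and in 22 the two are level or no call can be made; in this step O2-C10 is the further along. Within 5 points of the median of this step's class: there lie eight of ten or more of its steps, and so much a next step of the class has to allow for; less far the less uphill that next step is. At the more reliable ωB97M-V/def2-TZVP the median reaction energy for the Curtius rearrangement would be about -56 kcal/mol in place of -47.7 kcal/mol.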